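How do I read this reaction from its structures, and what can I carry over to a further reaction of its kind?

Read the groups on the reacting atoms straight off the drawn reaction: `[CH:3]#[N+:9][NH-:6].C=CC[CH:8]=[CH2:2]>>C=CC[C@@H:8]1[CH:3]=[N:9][NH:6][CH2:2]1`. The step drawn here, read from left to right, is a 1,3-dipolar cycloaddition of a nitrile imine to an alkene.

Start with `[CH:3]#[N+:9][NH-:6]`. Its three heavy atoms form a chain. C3 at one end carries one hydrogen and is joined to N9 by a triple bond. N9 lies between the two ends, carries the formal positive charge and bears no hydrogen. A single bond joins it to N6. N6 at the other end carries one hydrogen and the formal negative charge. Hydrogen is all that sits on the two ends of this chain, and the molecule has no substituent.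

Now take the partner, `C=CC[CH:8]=[CH2:2]`. It has five carbons and two carbon-carbon double bonds, with one methylene group between them. The double bond that reacts is C8-C2. C2 is a methylene end, with two hydrogens and no other group. C8 carries one hydrogen and the allyl group, whose own double bond lies outside the reacting atoms.

Two bonds form. C3-C8 joins the carbon end of the chain to the alkene carbon that bears the allyl group, and N6-C2 joins the nitrogen end to the methylene end. C3-N9 drops to a double bond, and C8-C2 drops to a single bond. At the saddle point, C3, N9, N6, C2 and C8 form a ring of five atoms.

New in the product, `C=CC[C@@H:8]1[CH:3]=[N:9][NH:6][CH2:2]1`, is a five-membered ring that holds a carbon-nitrogen double bond and no formal charges: C3 and N6 each bear one hydrogen, C2 is a ring methylene, and C8 is a stereocentre that bears one hydrogen and the allyl group.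

In this class two molecules meet at the saddle point; level, geometries and harmonic frequencies: B3LYP-D3(BJ)/def2-SVP; ideal gases, 298.15 K, 1 atm each; barriers count from the separated molecules. A Gibbs free energy of activation adds to the electronic barrier the changes in zero-point energy, thermal enthalpy and, times minus the temperature, entropy. 5.7 kcal/mol in electronic energy, 18.0 kcal/mol in free energy: a correction of +12.3 kcal/mol. By itself the entropy term is +11.6 kcal/mol: two molecules that moved freely are one unit at the saddle point, and that motion is now vibration. In the 176 reactions counted for this class the median correction is +13.2 kcal/mol, four in five from +12.5 kcal/mol to +14.3 kcal/mol; here it lies under that range. What to try on a further reaction of the class: add 13.2 kcal/mol, allow a margin of 1.1 kcal/mol; at least four cases in five stayed inside that. Here: 18.9 kcal/mol by the sum, 18.0 kcal/mol by the calculation: 0.9 kcal/mol apart, inside the margin; the margin is the longer of that range's two sides from the median, so a reaction beyond the end nearer the median can still lie inside it.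

How often such an estimate holds was counted on some computed cases of the class; for further cases it may hold less often.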